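`FC(F)(F)[C:4]#[N+:8][S-:6].FC(F)(F)[N:9]=[CH2:3]`

Both reacting partners bear a trifluoromethyl group right at a reacting atom: one stands on C4, the carbon of the nitrile sulfide, and the other stands on N9, the nitrogen of the imine. The remaining imine atom, C3, is a methylene end with two hydrogens. In the other partner, N8 stands between C4 and S6, carries no substituent and holds the formal positive charge, while the terminal sulfur S6 holds the formal negative charge and has N8 as its sole neighbour. The reaction as drawn is `FC(F)(F)[C:4]#[N+:8][S-:6].FC(F)(F)[N:9]=[CH2:3]>>FC(F)(F)[C:4]1=[N:8][S:6][CH2:3][N:9]1C(F)(F)F`. The step drawn here, read from left to right, is a 1,3-dipolar cycloaddition of a nitrile sulfide to an imine. Two bonds form, C4-N9 and S6-C3, and each links one partner to the other. The pairing drawn places C4 on N9 and S6 on C3, which leaves the two atoms that carry trifluoromethyl groups directly bonded in the product. N9-C3 drops to a single bond. C4-N8 is drawn triple on the left side of the arrow and double on the right side. The hydrogens stay on C3, both trifluoromethyl groups stay where they are, and no atom is lost. The product carries no formal charges. Its ring has five members. Read around it, the atoms run C4, N8, S6, C3, N9 and back to C4.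

For the path, the level is B3LYP-D3(BJ)/def2-SVP in the gas phase and the energies are given in electronic energy, unless something else is named; a barrier is counted from the complex of the two partners. The bond orders are of Wiberg's kind, in the IAO basis and the charges are IAO charges. The atoms to watch are C4 and N9 in one pair and S6 and C3 in the other. At 25% of the stretch of the path in which the bonds change the electronic energy at B3LYP-D3(BJ)/def2-SVP in the gas phase is 5.2 kcal/mol above the complex of the two partners, with C4-N9 at 2.18 Å (bond order 0.21), S6-C3 at 2.79 Å (0.22). Where does the transition state lie? The transition state lies at 31% of the stretch of the path in which the bonds change. Judged by how far the bond changes have come, the transition state is early. How high is the barrier at that point? The calculation finds a barrier in electronic energy above the complex of the two partners at B3LYP-D3(BJ)/def2-SVP in the gas phase that comes to 5.5 kcal/mol. Beside it stands a barrier in electronic energy above the complex of the two partners at ωB97M-V/def2-TZVP//B3LYP-D3(BJ)/def2-SVP in the gas phase that comes to 8.0 kcal/mol. The path runs in one stage. C4-N9 and S6-C3 are the bonds to read once more. At 98% of the stretch of the path in which the bonds change the electronic energy at B3LYP-D3(BJ)/def2-SVP in the gas phase is 33.3 kcal/mol below the complex of the two partners, with C4-N9 at 1.45 Å (bond order 0.99), S6-C3 at 1.90 Å (0.93). At 98% of that stretch the path is not yet at its end: the energy there lies 4.8 kcal/mol above the minimum at the product end of the path. The step as a whole has a reaction energy of -38.1 kcal/mol in electronic energy between the minima at the two ends of the path at B3LYP-D3(BJ)/def2-SVP in the gas phase. On the same geometries the more reliable ωB97M-V/def2-TZVP puts this step's reaction energy about 7 kcal/mol lower than B3LYP-D3(BJ)/def2-SVP does, which would make it about -45 kcal/mol.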